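Read from the structures as drawn, the case is `C1[N:9](C[C@@H]2[C@H]1CN(C2)C(C(C)(C)C)=O)Cc1oc(cc1)[N+]([O-])=O.C[CH2:5][Br:6]>>CC(C)(C)C(=O)N1C[C@@H]2C[N@@+:9](Cc3ccc([N+](=O)[O-])o3)([CH2:5]C)C[C@@H]2C1.[Br-:6]`. The substrate has two fused five-membered rings. N9 is a ring nitrogen with three carbon neighbours: two ring methylene groups and a methylene group bound to a furan ring that carries a nitro group. The other ring nitrogen belongs to an amide. In the bromoethane, C5 carries Br6 and a methyl group. N9-C5 forms and C5-Br6 breaks. Both reactants are neutral, whereas the products are a cation with a formal positive charge on N9 and the bromide anion. The step is a substitution of halide by a tertiary amine.

From these structures the forecaster reasoned that the nitrofuranylmethyl group would lower the nucleophilicity of N9. It thought that the methyl group on C5 would raise the barrier mildly. The forecaster argued that the polarizable substrate should stabilize the developing charges and that bromide should be a good leaving group. It reasoned that bringing two molecules together would add a free-energy cost to the electronic barrier. The forecaster expected a late and strongly polar transition state. C5-Br6 should be strongly stretched there because bromide would take on charge, and N9-C5 should be short.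

The forming bond appears as N9-C5 at 1.97 Å at the saddle, against N9-C5 at 1.52 Å in the path's last minimum. The blind forecast of 2.02 Å for N9-C5 at the transition state came out 0.05 Å too long. On the breaking side, the computation yields C5-Br6 measuring 2.54 Å in the transition structure, against C5-Br6 at 1.95 Å at the reactant end. The blind guess of 2.60 Å for C5-Br6 at the transition state came out 0.06 Å too long. GFN2-xTB supplied both the charges and the Wiberg bond orders. In these terms the two bonds show a bond order of 0.37 for N9-C5 in the transition structure and a bond order of 0.49 for C5-Br6. The three reacting atoms stand at an angle N9-C5-Br6 of 161° in the transition state. Which partner gives electrons? The substrate has given up charge at the saddle point, and the bromoethane has taken up charge at the transition state.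

How high is the step? Both energies and geometries stem from a neural network potential, OrbMol v2. Gas-phase free energy (298 K and 1 atm, low modes treated after Grimme) is meant, measured from the separate molecules, unless noted. The step has a barrier that comes to 40.0 kcal/mol. The blind forecast of 32.0 kcal/mol for the barrier proved 8.0 kcal/mol too low. The barrier is that of one initial conformer. The potential was fitted to ωB97M-V/def2-TZVPD.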